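`CO[C:3]1=[N:5][C@H:4](c2ccc(F)cc2)[CH2:1]1`

The question is what the group on C4 does to the barrier of the ring opening of `CO[C:3]1=[N:5][C@H:4](c2ccc(F)cc2)[CH2:1]1` and `COC1=N[C@H](C2OCCO2)C1`.

Both reactants are four-membered rings made of C1, C3, N5 and C4. C3 bears the methoxy group and a double bond to N5, C1 is a methylene carbon, and C4 bears one hydrogen and the group that varies. In one member that group is 4-fluorophenyl, attached through a carbon of the benzene ring. In the other it is a dioxolane ring, attached through the carbon between its oxygens. The change therefore sits directly on a reacting atom. C1-C4 breaks, N5-C4 rises to a double bond, C1-C3 rises to a double bond and C3-N5 drops to a single bond, all in the same step. The products are `C=C(/N=C/c1ccc(F)cc1)OC` and `C=C(/N=C/C1OCCO1)OC`.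

From the structures one would expect C4 to turn into a trigonal carbon with a developing double bond to N5. The forecaster reasoned that a group able to conjugate with this developing system should lower the barrier. It expected the 4-fluorophenyl group to do this directly, by delocalization into the ring. The dioxolane group would have nothing to conjugate with the forming double bond, and its oxygens would withdraw inductively. The forecaster concluded that the 4-fluorophenyl member would have the lower barrier, and it guessed a size for the gap.

The level is ωB97M-V/def2-TZVP//B3LYP-D3(BJ)/def2-SVP in the gas phase and the energies are given in electronic energy, unless something else is named; a barrier is counted from the reactant at its lowest located minimum. The blind forecast that the 4-fluorophenyl member would have the lower barrier holds: the barrier in electronic energy above the reactant at its lowest located minimum at ωB97M-V/def2-TZVP//B3LYP-D3(BJ)/def2-SVP in the gas phase for the 1,3-dioxolan-2-yl member, 41.4 kcal/mol, is higher than that for the 4-fluorophenyl member, 33.3 kcal/mol. On the size of the gap, the blind forecast of 4.0 kcal/mol for the gap by which the 4-fluorophenyl member would lie below the other, both barriers taken in electronic energy above the reactant at its lowest located minimum at ωB97M-V/def2-TZVP//B3LYP-D3(BJ)/def2-SVP in the gas phase, came out 4.1 kcal/mol too small. In the calculation, the barrier in electronic energy above the reactant at its lowest located minimum at ωB97M-V/def2-TZVP//B3LYP-D3(BJ)/def2-SVP in the gas phase of the 4-fluorophenyl member lies 8.1 kcal/mol below that of the 1,3-dioxolan-2-yl member.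

Next comes the transition state of each member. The bond to ask about is C1-C4, whose end at C4 carries the changed group. In the optimised structures, C1-C4 at the transition state of the 1,3-dioxolan-2-yl member, 2.17 Å, and that bond at the transition state of the 4-fluorophenyl member, 2.16 Å, are about the same. By bond order is meant the Wiberg bond order in the IAO basis, at B3LYP-D3(BJ)/def2-SVP. As for the place of the saddle point on the path, the transition state is central in both members.

The step ends at the open-chain products. For this end of the path, the reaction energy in electronic energy between the separate, relaxed molecules of the two sides at ωB97M-V/def2-TZVP//B3LYP-D3(BJ)/def2-SVP in the gas phase for the 4-fluorophenyl member, 0.7 kcal/mol, is lower than that for the 1,3-dioxolan-2-yl member, 9.1 kcal/mol. Returning to the barriers with the energies of the geometry's own method, the barrier in electronic energy above the reactant at its lowest located minimum at B3LYP-D3(BJ)/def2-SVP in the gas phase for the 1,3-dioxolan-2-yl member, 38.1 kcal/mol, is higher than that for the 4-fluorophenyl member, 28.2 kcal/mol.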